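`C[CH:2](C)[S:8][S@@:6](C)=[O:5]`

Here are the bonds to look at: H2-O5 to make, H2-C2 and S8-S6 to break, in `C[CH:2](C)[S:8][S@@:6](C)=[O:5]>>C[C:2](C)=[S:8].C[S:6][OH:5]`. The step drawn here, read from left to right, is a syn elimination of a thiosulfinate over five centres, giving a thiocarbonyl compound and a sulfenic acid. What is the reactant? You have a chain of C2, S8 and S6: C2 carries two methyl groups and H2, and S6 carries one methyl group and a doubly bonded O5, with its configuration drawn as a stereocentre. Now look at H2: it passes from C2 to O5. C2-S8 rises to a double bond, and that gives you the thiocarbonyl compound, with two methyl groups on C2. And S6? S6-O5 drops to a single bond, and in the sulfenic acid S6 carries its methyl group and O5 carries the former H2. At the saddle point, the reacting atoms form a ring of five atoms: H2, C2, S8, S6 and O5. The zero of every barrier is the reactant at its lowest located minimum; the geometries are those optimised in the gas phase, and a solvent model enters by single-point energies on them; the barriers told here are electronic energies, all at B3LYP-D3(BJ)/def2-SVP. This step's barrier is 18.5 kcal/mol in a conductor-like polarizable continuum model of acetonitrile and 17.9 kcal/mol in the SMD (solvation model based on density) continuum model of acetonitrile: the change of model shifts the barrier by -0.6 kcal/mol. Taking the 89 counted steps of the class together, a median shift of -0.5 kcal/mol is found, and a span of -0.7 kcal/mol to -0.3 kcal/mol for eight of ten; this step, itself counted, lies within that span. Turning to a further step of this class, its barrier in the conductor-like model of acetonitrile less 0.5 kcal/mol stands for the one in the SMD model of acetonitrile; the margin on that is 0.2 kcal/mol, the farthest that the span runs from its median; the margin tells how well the one model's barrier can stand in for the other's, nothing on either model's accuracy. On the present step 18.5 kcal/mol less 0.5 kcal/mol comes out at 18.0 kcal/mol, beside 17.9 kcal/mol computed in the SMD model of acetonitrile; the gap, 0.1 kcal/mol, lies inside the margin; the barrier in the conductor-like model of acetonitrile, left as it is, lies 0.6 kcal/mol from the value computed in the SMD model of acetonitrile. A basis as small as def2-SVP describes oxidised sulfur poorly. On the same geometries the more reliable ωB97M-V/def2-TZVP puts this step's gas-phase barrier 13.0 kcal/mol higher than B3LYP-D3(BJ)/def2-SVP does.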